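Question: which bonds change in the step `CC(=O)c1cccc([C:8]#[N+:4][S-:1])c1.Cl[C:7]#[CH:5]>>CC(=O)c1cccc(-[c:8]2[n:4][s:1][cH:5][c:7]2Cl)c1`, and what does the calculation give for its barrier?

As drawn, from left to right, this step is a 1,3-dipolar cycloaddition of a nitrile sulfide to an alkyne.

Two bonds form, C8-C7 and S1-C5, and two triple bonds, C8-N4 and C7-C5, are given up as drawn: each stands in the product as a bond of the new ring. The nitrile sulfide is a chain of three atoms, C8, N4 and S1, with a triple bond between C8 and N4 and a single bond between N4 and S1. N4 carries a formal positive charge and S1 a formal negative charge. C8 is bonded to a benzene ring, and that ring carries an acetyl group meta to C8. The alkyne has two carbons: C7 carries the chlorine and C5 carries the hydrogen. The new bond C8-C7 joins the carbon bearing the aryl group to the carbon bearing chlorine, and the new bond S1-C5 joins the sulfur to the carbon bearing hydrogen. The product ring has five atoms, one sulfur, one nitrogen and three carbons, in the sequence S1, N4, C8, C7, C5. In it the chlorine on C7 and the aryl group on C8 stand on neighbouring ring atoms, and the hydrogen on C5 stands next to S1. The product is drawn with formal charges on neither N4 nor S1.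

Every structure stays as optimised in the gas phase; a solvent model changes the energy alone; the barriers told here are electronic energies, all at B3LYP-D3(BJ)/def2-SVP; each barrier stands above the separated molecules. This step's barrier stands at 7.7 kcal/mol in the gas phase and at 9.0 kcal/mol in a conductor-like polarizable continuum model of toluene, a shift of +1.3 kcal/mol with the change of medium. Looking at all 413 counted steps of this class, the shift of the barrier has +1.3 kcal/mol as its median and +1.0 kcal/mol to +2.0 kcal/mol as the span of eight in ten; this step, itself counted, lies within that span. Turning to a further step of this class, to get the barrier in the conductor-like model of toluene, add 1.3 kcal/mol to the one in the gas phase; the margin that goes with the estimate is 0.7 kcal/mol, the span's greatest distance from the median; the margin is as wide as the shift scatters in the class and says nothing of a model's accuracy; more than half of the median shift is margin here (0.7 kcal/mol of 1.3 kcal/mol): the direction carries to a further step, the size much less so. For the step at hand, 7.7 kcal/mol plus 1.3 kcal/mol gives 9.0 kcal/mol, the very value computed in the conductor-like model of toluene, to the tenth; with nothing added the gap would be 1.3 kcal/mol.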